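`CS[C:1](=[S:7])[O:6][C@@H:8]1CC[CH2:4]1>>CS[C:1]([SH:7])=[O:6].C1C[CH:4]=[CH:8]1`

`CS[C:1](=[S:7])[O:6][CH2:8][CH2:4]C(F)(F)F>>CS[C:1]([SH:7])=[O:6].FC(F)(F)[CH:4]=[CH2:8]`

Read from left to right, both reactions drawn here are of one class: each is a Chugaev elimination.

Both reactions start from the same dithiocarbonate unit and rework it in the same way. C1 carries a methylthio group, a double bond to S7 and a single bond to O6; O6 is bonded to C8, C8 to C4, and C4 carries the hydrogen H4. In both reactions the new bond H4-S7 forms, and H4-C4 and C8-O6 break. O6-C1 rises to a double bond, C1-S7 drops to a single bond, and C4-C8 rises to a double bond. The one group that is changed is the group on O6, and C8 and C4 belong to it. In the cyclobutyl member that group is a four-membered carbon ring: C8 and C4 are neighbours in the ring, and two methylene carbons close it. In the 3,3,3-trifluoropropyl member the group is an open chain: C8 is a methylene carbon, and C4 is a second methylene carbon that bears a trifluoromethyl group directly. One product is common to both: C1 there holds the methylthio group, O6 as a carbonyl oxygen, and S7 bearing the former H4. The other product is an alkene with its double bond between C4 and C8: cyclobutene from the cyclobutyl member, and from the 3,3,3-trifluoropropyl member an open-chain alkene with the trifluoromethyl group on C4.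

Gaps of 1.0 kcal/mol or less are left uncalled; the geometries come from B3LYP-D3(BJ)/def2-SVP for both levels; for either member a barrier is the height above the reactant at its lowest located minimum; every barrier below is an electronic energy in the gas phase. At B3LYP-D3(BJ)/def2-SVP the barrier is 38.8 kcal/mol for the cyclobutyl member and 41.1 kcal/mol for the 3,3,3-trifluoropropyl member: the two lie 2.3 kcal/mol apart, and the cyclobutyl member has the lower barrier. At B3LYP-D3(BJ)/def2-TZVP one finds a barrier of 37.6 kcal/mol for the cyclobutyl member and of 39.3 kcal/mol for the 3,3,3-trifluoropropyl member, a gap of 1.7 kcal/mol with the cyclobutyl member as the lower. The cyclobutyl member's barrier moves by -1.2 kcal/mol from B3LYP-D3(BJ)/def2-SVP to B3LYP-D3(BJ)/def2-TZVP, the 3,3,3-trifluoropropyl member's by -1.8 kcal/mol; the gap, the 3,3,3-trifluoropropyl member's barrier less the cyclobutyl member's, goes from +2.3 kcal/mol to +1.7 kcal/mol: a move of 0.6 kcal/mol. With 75 pairs of 92 reactions of this class counted, barriers move by 1.8 kcal/mol in the median, gaps by 0.6 kcal/mol, each taken without its sign; in eight of ten pairs the gap moves by 1.1 kcal/mol at most; counted over the 56 pairs whose gap is called at B3LYP-D3(BJ)/def2-SVP: the same order at B3LYP-D3(BJ)/def2-TZVP in 43, the other order in none, too close to call in 13; this pair is one of those counted. For a further pair of this class, carry the gap over from B3LYP-D3(BJ)/def2-SVP to B3LYP-D3(BJ)/def2-TZVP unchanged and allow 1.1 kcal/mol, which covers eight cases of ten; against a gap's 0.6 kcal/mol, a barrier's own median move is 1.8 kcal/mol: twice as much or more; how true either level is lies outside these numbers. The gap of this pair moves by 0.6 kcal/mol, which lies within the 1.1 kcal/mol that covers eight cases of ten; and the order stands: the lower barrier is the cyclobutyl member's at B3LYP-D3(BJ)/def2-SVP and at B3LYP-D3(BJ)/def2-TZVP.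

How often such an estimate holds was counted on some computed cases of the class; for further cases it may hold less often.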